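Note to self, on what "the barrier" means for one saddle point.

Starting from `C1CO[B:3]([CH2:6][C:7]#[CH:9])O1.Clc1ccccc1[CH:4]=[O:1]>>Clc1ccccc1[C@@H:4]([CH:9]=[C:7]=[CH2:6])[O:1][B:3]1OCCO1`, two bonds have to be made and one broken: C9-C4 forms, B3-O1 forms, C6-B3 breaks. In the drawn product, C7-C6 rises to a double bond, C7-C9 drops from a triple to a double bond and O1-C4 drops to a single bond. Reading the partners: `[CH:9]#[C:7][CH2:6][B:3]1OCCO1` carries boron on C6, and C9 is the terminal carbon of its triple bond; `[O:1]=[CH:4]c1ccccc1Cl` offers C4 and O1 as its carbonyl group. The five-membered ring around boron comes through the step intact, and the chlorine stays on the benzene ring.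

As drawn, from left to right, this step is a propargylboration of an aldehyde, in which the far end of the triple bond takes the carbonyl carbon over a ring of six.

Questions to keep open. How high is the saddle point? What happens to that figure as the kind of energy changes? Where does the step end?

For the numbers, what follows is electronic energy at ωB97M-V/def2-TZVP on geometries from B3LYP-D3(BJ)/def2-SVP in the gas phase, with each barrier counted from the separated molecules, wherever nothing else is named. On that footing the saddle point stands at a 4.1 kcal/mol barrier above the separated molecules, in electronic energy at ωB97M-V/def2-TZVP//B3LYP-D3(BJ)/def2-SVP in the gas phase.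

Now walk through the kinds of energy, one at a time. Zero-point energy is the vibrational energy that a molecule keeps even at absolute zero. Including it, the calculation has a 5.1 kcal/mol barrier above the separated molecules, in electronic energy with zero-point energy at ωB97M-V/def2-TZVP//B3LYP-D3(BJ)/def2-SVP in the gas phase. Enthalpy comes next, with a 4.1 kcal/mol barrier above the separated molecules, in enthalpy at ωB97M-V/def2-TZVP//B3LYP-D3(BJ)/def2-SVP in the gas phase. Checking the same move on the energies of the geometry method, going from electronic energy to enthalpy at B3LYP-D3(BJ)/def2-SVP in the gas phase moves the barrier, counted from the separated molecules, by 0.0 kcal/mol: the two values count as about the same.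

Free energy is the next stop, and here the step has a 20.9 kcal/mol barrier above the separated molecules, in free energy (harmonic, 1 atm) at ωB97M-V/def2-TZVP//B3LYP-D3(BJ)/def2-SVP in the gas phase. On the energies of the geometry method, going from electronic energy to free energy (harmonic, 1 atm) at B3LYP-D3(BJ)/def2-SVP in the gas phase raises the barrier, counted from the separated molecules, by 16.8 kcal/mol. Treating the low modes differently brings a 20.7 kcal/mol barrier above the separated molecules, in free energy (low modes after Grimme, 1 atm) at ωB97M-V/def2-TZVP//B3LYP-D3(BJ)/def2-SVP in the gas phase.

The standard state is the remaining choice. With harmonic modes the saddle point sits at a 19.0 kcal/mol barrier above the separated molecules, in free energy (harmonic, 1 M) at ωB97M-V/def2-TZVP//B3LYP-D3(BJ)/def2-SVP in the gas phase. With the Grimme treatment it sits at an 18.8 kcal/mol barrier above the separated molecules, in free energy (low modes after Grimme, 1 M) at ωB97M-V/def2-TZVP//B3LYP-D3(BJ)/def2-SVP in the gas phase.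

Then the end of the path. The geometry method has a -32.3 kcal/mol reaction energy between the minima at the two ends of the path, in electronic energy at B3LYP-D3(BJ)/def2-SVP in the gas phase. The step shows a -32.5 kcal/mol reaction energy between the minima at the two ends of the path, in electronic energy at ωB97M-V/def2-TZVP//B3LYP-D3(BJ)/def2-SVP in the gas phase.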